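Two bonds have to be made and one broken in `CO[B:1](OC)[CH2:3]/[CH:8]=[CH:7]\C.FC(F)[CH:4]=[O:9]>>CO[B:1](OC)[O:9][C@H:4](C(F)F)[C@H:7](C)[CH:8]=[CH2:3]`: C7-C4 and B1-O9 form, and C3-B1 breaks. The step drawn here, read from left to right, is an allylboration of an aldehyde. The boron reactant has B1 bound to two methoxy groups and to the methylene carbon C3. C3 is joined to C8, C8 is double-bonded to C7, and C7 bears a methyl group, drawn cis to C3 across that double bond. The aldehyde is difluoroacetaldehyde: its carbon C4 carries a hydrogen and a difluoromethyl group and is double-bonded to O9. The product is a single molecule, a borate ester in which B1 is bound to three oxygen atoms, O9 among them. O9-C4 drops to a single bond, and C4 now carries O9, a hydrogen, the difluoromethyl group and C7. C7-C8 drops to a single bond, and C8-C3 rises to a double bond. The carbon chain ends in a vinyl group, with C3 as its methylene end. C7 bears a hydrogen, the methyl group, C4 and C8. C4 and C7 are stereocentres of the product, each drawn with a defined configuration. By reaction energy is meant the difference between the separate, relaxed molecules of the two sides; the energies are electronic, in the gas phase; the geometries come from B3LYP-D3(BJ)/def2-SVP and stay the same at both levels. The reaction energy of this step is -51.8 kcal/mol at M06-2X/def2-TZVP, -49.2 kcal/mol at ωB97M-V/def2-TZVP: the reaction energy shifts by +2.6 kcal/mol. Among the 98 steps counted for this class, the median shift is +2.6 kcal/mol, with eight of ten between +2.1 kcal/mol and +3.1 kcal/mol; among those counted, this step lies inside that span. With a further step of this class in hand, the class's rule gives its reaction energy at ωB97M-V/def2-TZVP as the one at M06-2X/def2-TZVP plus 2.6 kcal/mol, give or take 0.5 kcal/mol, as far as that span reaches from the median; such a margin covers the move from one level to the other and says nothing of the error left at the second. Worked on this step, -51.8 kcal/mol plus 2.6 kcal/mol makes -49.2 kcal/mol: the value at ωB97M-V/def2-TZVP, to the tenth.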